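`O=[S:4]1(=O)[CH2:5][C:3](c2ccccn2)=[C:2](C(F)(F)F)[CH2:7]1>>O=[S:4]=O.FC(F)(F)[C:2]([C:3](c1ccccn1)=[CH2:5])=[CH2:7]`

`O=[S:4]1(=O)[CH2:5][C:3](c2cccc(Cl)c2)=[C:2](C(F)(F)F)[CH2:7]1>>O=[S:4]=O.FC(F)(F)[C:2]([C:3](c1cccc(Cl)c1)=[CH2:5])=[CH2:7]`

The pair shown is made of two reactions of a single class: each time, from left to right as drawn, a cheletropic loss of sulfur dioxide from a 3-sulfolene to a diene.

Both the 2-pyridyl member and the 3-chlorophenyl member start from the same core: a single five-membered ring holding a sulfone, with a trifluoromethyl group on the ring's double bond. Walk round that ring and you meet S4, the methylene carbon C5, then C3 and C2, which share the double bond, then the methylene carbon C7, and so back to S4. The trifluoromethyl group is on C2.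

The right-hand side has two molecules in place of one. Sulfur dioxide carries off S4 with its two oxygens, and an open-chain diene keeps the four carbons C5, C3, C2 and C7. Two bonds are gone, C5-S4 and C7-S4, so the ring is open. C5-C3 rises to a double bond, and C2-C7 rises to a double bond. C3-C2 drops to a single bond. C5 and C7 are now the two methylene ends of the diene.

The one group that is changed is the ring on C3. In the 2-pyridyl member it is a pyridine ring, joined through the carbon next to its nitrogen. In the 3-chlorophenyl member it is a benzene ring with chlorine meta to the point of attachment. On both sides of each reaction this group stands directly on C3, an atom whose bonds change, and it is next to C5 and C2.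

The same structures, those optimised at B3LYP-D3(BJ)/def2-SVP, are used at both levels; the four reaction energies are electronic energies, computed for the gas phase; lower means more negative or less positive, and a lower member is named only where the two differ by more than 1.0 kcal/mol; a reaction energy is, for both members, the difference between the separate, relaxed molecules of the two sides, left-hand side subtracted from right-hand side.

The 2-pyridyl member has a reaction energy of 9.1 kcal/mol at B3LYP-D3(BJ)/def2-SVP, the 3-chlorophenyl member one of 7.7 kcal/mol: a difference of 1.4 kcal/mol, and the 3-chlorophenyl member lies lower.

The reaction energies at ωB97M-V/def2-TZVP are 17.8 kcal/mol (the 2-pyridyl member) and 16.2 kcal/mol (the 3-chlorophenyl member): the 3-chlorophenyl member is lower in reaction energy by 1.6 kcal/mol.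

The difference, the 3-chlorophenyl member's reaction energy less the 2-pyridyl member's, is itself a reaction energy: that of a formal exchange, the 3-chlorophenyl member's reaction run forwards and the 2-pyridyl member's run backwards.

Between B3LYP-D3(BJ)/def2-SVP and ωB97M-V/def2-TZVP the shifts in reaction energy are +8.7 kcal/mol for the 2-pyridyl member, +8.5 kcal/mol for the 3-chlorophenyl member; the difference reads -1.4 kcal/mol at B3LYP-D3(BJ)/def2-SVP and -1.6 kcal/mol at ωB97M-V/def2-TZVP and so changes by 0.2 kcal/mol.

In this class, where 438 pairs of 294 reactions are counted, this change of level shifts a reaction energy by 9.0 kcal/mol and the difference within a pair by 0.7 kcal/mol, median sizes; in eight pairs out of ten the difference changes by at most 1.4 kcal/mol; a lower member can be named at B3LYP-D3(BJ)/def2-SVP in 330 pairs: at ωB97M-V/def2-TZVP the same member is lower in 295, the other in none, and the call is too close in 35; this pair was itself counted for the class.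

On a further pair from this class, the difference at B3LYP-D3(BJ)/def2-SVP serves as the estimate at ωB97M-V/def2-TZVP, to within 1.4 kcal/mol eight times out of ten; the ranking is kept in 295 of 330 ranked pairs; single reaction energies are shifted at least twice as much, 9.0 kcal/mol against 0.7 kcal/mol in the median; what is measured is the change of level, not the error of either level.

This pair's own difference changes by 0.2 kcal/mol between the two settings, within the rule's 1.4 kcal/mol; the ranking is the same both times: the 3-chlorophenyl member lies lower at B3LYP-D3(BJ)/def2-SVP and at ωB97M-V/def2-TZVP.

How often such an estimate holds was counted on some computed cases of the class; for further cases it may hold less often.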